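Let us begin with what you can read off the two partners as drawn, before any calculation. The diene `[CH2:1]=[CH:9][CH:2]=[CH2:7]` carries nothing but hydrogen on its four carbons: C1 and C7 are its methylene ends, and C9 and C2 are its inner carbons. The other partner is the aldehyde `C/[CH:5]=[CH:3]/C=O`. Look at its double bond: C5 bears a methyl group, and C3, the neighbouring carbon, bears the aldehyde group.

Which bonds have to change? Two new bonds form, C1-C5 and C7-C3. Follow the atoms around and you find a ring of six: C1, C9, C2, C7, C3 and C5. In that ring C9-C2 rises to a double bond. C1-C9 drops to a single bond, and so do C2-C7 and C5-C3.

Where, then, is the fork, if both routes change the same bonds? It lies in the name of the path. One path is exo and leads to `C[C@@H:5]1[CH2:1][CH:9]=[CH:2][CH2:7][C@H:3]1C=O`; the other is endo and leads to `C[C@H:5]1[CH2:1][CH:9]=[CH:2][CH2:7][C@@H:3]1C=O`. Compare the two drawings and you will see opposite marks of handedness at C5 and C3. These products are mirror images, and each path gives both, so the hand drawn for each is arbitrary. Both transition states have the aldehyde's carbonyl group s-cis to the reacting C5-C3 double bond, and in each of them the reacting atoms form a ring of six atoms.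

What would you guess from the structures alone? The forecaster reasoned that the endo arrangement would let the carbonyl carbon overlap with the inner carbons C9 and C2. It reasoned that the methyl group in the exo arrangement could offer no stabilizing overlap. The forecaster judged that the extra contact between the carbonyl group and the diene would be net attractive. The forecaster expected that the endo path would have the lower barrier.

Now the energies. Barriers are counted from the separated molecules; unless something else is named they are given in electronic energy, in the gas phase, at ωB97M-V/def2-TZVP//B3LYP-D3(BJ)/def2-SVP. The blind forecast that the endo path would have the lower barrier does not hold: the barrier in electronic energy above the separated molecules at ωB97M-V/def2-TZVP//B3LYP-D3(BJ)/def2-SVP in the gas phase on the exo path, 19.7 kcal/mol, and that on the endo path, 19.2 kcal/mol, are about the same.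

How wide is the gap between the two paths? The barrier in electronic energy above the separated molecules at ωB97M-V/def2-TZVP//B3LYP-D3(BJ)/def2-SVP in the gas phase of the endo path and that of the exo path lie 0.5 kcal/mol apart, which counts as about the same. The endo path and the exo path lie too close to name a winner.

What can you learn from the transition states themselves? Bond orders are Wiberg bond orders in the IAO basis, at B3LYP-D3(BJ)/def2-SVP. Keep the two new bonds apart as you read on: C1-C5 joins a methylene end to the carbon with the methyl group, and C7-C3 joins the other methylene end to the carbon with the aldehyde group. Begin with the exo transition state, where C7-C3 at the exo transition state, 2.49 Å, is longer than C1-C5, 2.07 Å. At the exo transition state, C1-C5 is further along than C7-C3.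

Now turn to the endo transition state, where C7-C3 at the endo transition state, 2.50 Å, is longer than C1-C5, 2.07 Å. At the endo transition state, C1-C5 is further along than C7-C3.

Put the two structures next to each other and ask what separates them. The two paths are about the same in the C1-C5 distance, the C7-C3 distance, the share of its change in bond order that C1-C5 has made and the share of its change in bond order that C7-C3 has made, all at the transition state. And where do they stand along the path? The transition state is early in both paths.

What does the product side show you? The reaction energy in electronic energy between the separate, relaxed molecules of the two sides at ωB97M-V/def2-TZVP//B3LYP-D3(BJ)/def2-SVP in the gas phase on the exo path, -42.2 kcal/mol, and that on the endo path, -42.2 kcal/mol, are about the same.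

One comparison remains for you to weigh beside the barriers you have already seen: the barrier in electronic energy above the separated molecules at B3LYP-D3(BJ)/def2-SVP in the gas phase on the exo path, 12.9 kcal/mol, and that on the endo path, 12.5 kcal/mol, are about the same.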